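`CC(=O)[N-:6][N+:8](C)=[CH2:2].C[C:9]#[CH:1]>>CC(=O)[N:6]1[N:8](C)[CH2:2][C:9](C)=[CH:1]1`

`CC(=O)[N-:6][N+:8](C)=[CH2:2].c1csc([C:9]#[CH:1])c1>>CC(=O)[N:6]1[N:8](C)[CH2:2][C:9](c2cccs2)=[CH:1]1`

The two reactions shown share their class: either one, taken from left to right as drawn, is a 1,3-dipolar cycloaddition of an azomethine imine to an alkyne.

The methyl member and the 2-thienyl member start from the same azomethine imine: an acetyl group on N6, N6 joined to N8, and N8 carrying a methyl group and a double bond to the methylene carbon C2. N6 has the formal minus charge and N8 the formal plus charge. Its partner on the left-hand side is a terminal alkyne, with C1 as the end carbon bearing hydrogen and C9 as the inner carbon. The right-hand side of each reaction is one neutral molecule built around a five-membered ring of two nitrogens and three carbons. In both members, two bonds form, C2-C9 and N6-C1, and these close the ring. C2-N8 drops to a single bond. C9-C1, a triple bond on the left, is a double bond on the right. The formal charges on N6 and N8 are gone. The one group that differs sits directly on C9, an atom whose bonds change: a methyl group in the methyl member, a thiophene ring joined through the carbon next to sulfur in the 2-thienyl member. On the left-hand side it stands on the alkyne carbon C9, beside C1; on the right-hand side it stands on the ring carbon C9, between C1 and C2.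

Which member has the lower, that is the more negative, reaction energy is said only for differences above 1.0 kcal/mol; the four reaction energies are electronic energies, computed at B3LYP-D3(BJ)/def2-SVP; the same structures, those optimised in the gas phase, are used in both media; both reaction energies are defined alike: the difference between the separate, relaxed molecules of the two sides, with the left-hand side subtracted.

The reaction energies in the gas phase are -63.5 kcal/mol (the methyl member) and -66.6 kcal/mol (the 2-thienyl member); the two differ by 3.1 kcal/mol, with the 2-thienyl member the lower.

The methyl member's reaction energy in a conductor-like polarizable continuum model of acetonitrile amounts to -59.0 kcal/mol, the 2-thienyl member's to -62.8 kcal/mol; the difference comes to 3.8 kcal/mol, and the lower value belongs to the 2-thienyl member.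

The difference, the 2-thienyl member's reaction energy less the methyl member's, is what a formal exchange would cost or give: the 2-thienyl member's reaction forwards together with the methyl member's backwards.

From the gas phase to the conductor-like model of acetonitrile, +4.5 kcal/mol is the shift of the methyl member's reaction energy and +3.8 kcal/mol that of the 2-thienyl member's: the difference goes from -3.1 kcal/mol to -3.8 kcal/mol, a change of 0.7 kcal/mol.

In this class, where 79 pairs of 92 reactions are counted, 0.7 kcal/mol is the median size of a difference's change, 5.1 kcal/mol that of a reaction energy's shift; in eight pairs out of ten the change is 1.6 kcal/mol or less; ranking is possible in the gas phase for 55 pairs: in the conductor-like model of acetonitrile the ranking comes out the same in 52, opposite in none, too close to call in 3; this pair is part of that count.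

If the pair is a new one of this class, take the difference in the conductor-like model of acetonitrile to be its value in the gas phase: within 1.6 kcal/mol of that value eight times out of ten; the lower member stays the lower in 52 of 55 pairs that can be ranked; the 0.7 kcal/mol of a difference compares with 5.1 kcal/mol for a reaction energy on its own: at least double; whether the continuum model is right in itself, these counts do not say.

In this pair the difference changes by 0.7 kcal/mol, within the rule's 1.6 kcal/mol; the ranking is the same both times: the 2-thienyl member lies lower in the gas phase and in the conductor-like model of acetonitrile.

How often such an estimate holds was counted on some computed cases of the class; for further cases it may hold less often.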